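Start with the drawing: `CCC(=O)[C@H:4]1[CH2:9][C:7](=O)[O:6]1>>CCC(=O)[CH:4]=[O:6].O=[C:7]=[CH2:9]`. On the left stands `CCC(=O)[C@H:4]1[CH2:9][C:7](=O)[O:6]1`, a four-membered lactone whose ring holds C4, C9, C7 and O6. C7 is the lactone carbonyl carbon, and it is joined to the ring oxygen O6 and to the methylene carbon C9. C9 carries two hydrogens and no substituent, and it links C7 to C4. C4 is the one stereocentre. It carries a hydrogen and the propanoyl group, so a ketone carbonyl stands directly next to a reacting atom, with the ethyl end of the group further out.

Now read across the arrow. The right side shows two molecules, `CCC(=O)[CH:4]=[O:6]` and `[CH2:9]=[C:7]=O`. One is a keto aldehyde: the ketone is intact, C4 is now the aldehyde carbon, and O6 is its oxygen. The stereocentre is gone. The other is ketene, built from C9, C7 and the old lactone carbonyl oxygen.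

So the ring comes apart across two opposite sides. C4-C9 breaks, and O6-C7 breaks. C9-C7 rises to a double bond, and C4-O6 rises to a double bond. Each ring atom leaves with one ring neighbour: C4 with O6, C9 with C7. Read from right to left, the same drawing is ketene adding across the aldehyde carbonyl. How high is the barrier for taking this ring apart?

Each number in a solvent rests on single points at the gas-phase geometries, in electronic energy at B3LYP-D3(BJ)/def2-SVP, and is set against the gas phase; the barrier is counted from the minimum at the reactant end of the path; up to 0.5 kcal/mol counts as about the same. For this cleavage the calculation gives a barrier of 53.8 kcal/mol in the gas phase. The conductor-like model raises the barrier by 2.4 kcal/mol in acetonitrile and raises it by 1.3 kcal/mol in toluene. SMD raises the barrier by 3.0 kcal/mol in acetonitrile and raises it by 1.8 kcal/mol in toluene. Between the conductor-like model and SMD the barrier differs most for acetonitrile: by 0.6 kcal/mol, SMD's being the higher. The propanoyl group on C4 is drawn unchanged on both sides of the arrow. The charges are IAO charges. The labelled atoms are the ring atoms of the lactone as drawn, C4, C9, C7 and O6: C4-C9 and O6-C7 break at them, and C9-C7 and C4-O6 rise to double bonds. At the transition state the labelled atoms bear 0.25 e more charge, signs aside, than at the reactant end of the path. Of every 100 steps computed alike whose labelled atoms bear over 0.10 e more charge, signs aside, at the transition state, acetonitrile in the conductor-like model lowers the barrier in 64, leaves it about the same in 20 and raises it in 16: this step is one of the 16 with the higher barrier; in SMD acetonitrile raises this step's barrier.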